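Take a look at this step with me, and read it from left to right: `c1(OC)ccc2c(ccc(c2)/C(C)=C/C[N:7](Cc2ccccc2)C)c1.[CH3:3][Cl:2]>>C(/C)(=C/C[N+:7](Cc1ccccc1)([CH3:3])C)c1cc2ccc(cc2cc1)OC.[Cl-:2]`. What did the forecaster think on first seeing these structures? The forecaster pictured N7 coming at C3 from the back and pushing out chloride. The drawing shows a displacement of halide from an alkyl halide by a tertiary amine.

Now read the drawing yourself. On the left, N7 carries a methyl group, a benzyl group and a chain, and its partner is chloromethane. N7-C3 forms and C3-Cl2 breaks. You see two neutral reactants on the left, and on the right a positive nitrogen beside a chloride anion.

What would that separation of charge cost? The forecaster reasoned that nothing around the partners would pay for it. It thought the alkyl groups on N7 would make that nitrogen more basic and polarizable than a small amine. It also thought the large framework would help to stabilise the charge-separated transition state. The forecaster weighed these points and fixed on one figure for the barrier.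

And the geometry? The forecaster argued that C3-Cl2 would have to stretch before the ion pair could stabilise itself. It expected N7-C3 to be somewhat longer than in ammonia-like cases because this amine should reach the saddle point earlier.

The source of both geometries and energies is a neural network potential, OrbMol v2. For the numbers, gas-phase free energy (Grimme's treatment of low modes, 298 K, 1 atm) is meant, counted from the partners' complex, except where stated. How high is the climb, then? The computation gives a barrier of 31.4 kcal/mol. The blind guess of 24.0 kcal/mol for the barrier ended up 7.4 kcal/mol too low. The barrier comes from a single starting conformer.

Now let us look inside the saddle point. Here, bond orders (Wiberg) and charges were taken from GFN2-xTB. What arrangement do the three central atoms have? They stand at an angle N7-C3-Cl2 of 178° in the transition state. How far have the two bonds changed? The same picture shows N7-C3 with a bond order of 0.42 at the saddle point and C3-Cl2 with a bond order of 0.50.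

Lengths come next. For the bond that breaks, you set a C3-Cl2 distance of 1.79 Å at the path's start beside C3-Cl2 at 2.32 Å in the transition structure. The forecast of 2.38 Å for C3-Cl2 turned out 0.06 Å too long. For the bond that forms, you compare an N7-C3 distance of 1.50 Å at the product end with N7-C3 measuring 1.94 Å at the saddle. The guess of 2.00 Å for N7-C3 came out 0.06 Å too long. The potential was trained to match ωB97M-V in def2-TZVPD.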